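The bonds to be made and broken are read off the reaction as drawn, `N[C:3](=O)[CH:5](O)[CH3:8]>>O[CH:5]=[CH2:8].N[CH:3]=O`: C3-H8 forms, while C8-H8 and C5-C3 break. The steps of one class all share one pattern of changing bonds between the same elements; in this step a carbon-hydrogen bond forms, a carbon-carbon bond breaks, a carbon-hydrogen bond breaks and a carbon-carbon single bond becomes a double bond; the members are steps that start from one molecule, taken from two public data sets and computed anew. The class takes in which changing bonds share an atom and leaves out all else in a structure; in size the members go up to 10 non-hydrogen atoms. The reactant is a single neutral molecule, an amide whose three-carbon chain carries a hydroxyl group on its middle carbon. C3 is the carbonyl carbon of the amide: it bears the doubly bonded oxygen and the amino group, and its one link to the chain is C5-C3. C5 is the middle carbon, with the hydroxyl group and one hydrogen. C8 is the terminal methyl carbon, and H8 is one of its three hydrogens. C3 lies two bonds from C8 along the chain, and H8 passes between these two carbons. At the transition state the reacting atoms C3, C5, C8 and H8 form a ring of four atoms. The one molecule comes apart into two neutral molecules. In the enol `[CH2:8]=[CH:5]O`, C5-C8 rises to a double bond, with the hydroxyl group on C5 and C8 as a methylene end. In formamide, `N[CH:3]=O`, H8 is the new hydrogen on C3. Counted from the minimum at the reactant end of the path: electronic energies, gas phase, geometries from B3LYP-D3(BJ)/def2-SVP throughout. This step's barrier is 96.3 kcal/mol at B3LYP-D3(BJ)/def2-SVP and 96.0 kcal/mol at ωB97M-V/def2-TZVP: it moves by -0.3 kcal/mol. Over 309 steps of the class, computed alike, that change has a median of +2.7 kcal/mol; its middle eight tenths run from +0.1 kcal/mol to +5.4 kcal/mol: this step lies under the lower end of that span. What carries over to a next step computed alike is the barrier at B3LYP-D3(BJ)/def2-SVP plus the class's median, with an allowance of 2.7 kcal/mol, as an estimate of the barrier at ωB97M-V/def2-TZVP: in the class itself that held for eight of ten or more of the steps. Taken as it is, this step's barrier at B3LYP-D3(BJ)/def2-SVP misses the one at ωB97M-V/def2-TZVP by 0.3 kcal/mol; with the median added it reads 99.0 kcal/mol and misses by 3.0 kcal/mol: outside the allowance; on this step the median added makes the miss larger, not smaller. This step belongs to the 309 steps counted.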